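`C/[C:2](=[N:8]/O)[C:1](=[O:5])[NH:6]C`

On the structures as drawn, C1 is an amide carbonyl carbon: it carries O5 as its carbonyl oxygen and N6, a nitrogen bearing one methyl group and one hydrogen. Next to it stands C2, which bears a methyl group of its own and is doubly bonded to N8, the oxime nitrogen with its hydroxyl group: `C/[C:2](=[N:8]/O)[C:1](=[O:5])[NH:6]C>>C[C:2]([N:8](O)[NH:6]C)=[C:1]=[O:5]`. In this step a nitrogen-nitrogen bond forms, a carbon-nitrogen bond breaks, a carbon-carbon single bond becomes a double bond and a carbon-nitrogen double bond becomes a single bond; the steps of its class, steps that start from one molecule, taken from a public data set and computed anew, all share this pattern of bonds between the same elements. Of a structure only the changing bonds, and which of them have an atom in common, decide on membership; 9 non-hydrogen atoms is the largest member's size.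

In the reactant N6 and N8 share no bond; the path between these two nitrogens runs through C1 and C2. The new bond N6-N8 links them directly, and in the same step N6-C1 breaks. C1-C2 rises to a double bond, and C2-N8 drops to a single bond. At the saddle point C1, C2, N8 and N6 form a ring, with O5 outside it. The product is a ketene carrying a hydrazine unit: C1 now bears C2 and O5, each by a double bond; N8 now bears C2, N6 and the hydroxyl group, each by a single bond; and N6 bears its methyl group, its hydrogen and N8.

Measured from the minimum at the reactant end of the path, the two barriers share one level, B3LYP-D3(BJ)/def2-SVP in the gas phase, which also gave geometries and harmonic frequencies; in this class one molecule passes through the saddle point. No vibration is ever at rest; what all of them keep at absolute zero is the zero-point energy, and its change enters the barrier. This step has an electronic barrier of 81.2 kcal/mol; with zero-point energy it stands at 79.2 kcal/mol: a correction of -2.0 kcal/mol. The class is counted over 56 steps: their median correction is -2.1 kcal/mol, and four in five of them fall between -2.8 kcal/mol and -1.5 kcal/mol; the step told here lies inside that range. An estimate for a further step of the class: its electronic barrier with 2.1 kcal/mol taken off, give or take 0.7 kcal/mol; at least four counted steps in five bear that out. 81.2 kcal/mol less 2.1 kcal/mol leaves 79.1 kcal/mol; computed: 79.2 kcal/mol; the gap, 0.1 kcal/mol, lies inside the margin.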